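`C[n:9]1[n:5][n:6][c:3](-c2ccccc2-c2ccccc2F)[n:7]1`

The reactant is built on a five-membered ring of four nitrogen atoms and one carbon atom. A methyl group sits on N9, and N7 lies between N9 and C3. C3 carries a phenyl ring whose ortho position bears a second phenyl ring, and this remote ring has a fluorine at its own ortho position. The reaction as drawn is `C[n:9]1[n:5][n:6][c:3](-c2ccccc2-c2ccccc2F)[n:7]1>>C[N-:9][N+:7]#[C:3]c1ccccc1-c1ccccc1F.[N:5]#[N:6]`. As drawn, from left to right, this step is a loss of dinitrogen from a 2,5-disubstituted tetrazole to a nitrile imine. Two ring bonds break, C3-N6 and N9-N5, and N5 and N6 leave as dinitrogen while N7 stays bonded to both C3 and N9.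

From these structures, the forecaster reasoned that the aromatic character of the ring and two sigma bonds had to be given up before the new triple bonds were formed. The forecaster argued that the methyl group on N9 would be a poor stabilizer of the anionic end. The forecaster expected only weak conjugation from the twisted aryl group on C3, and it judged the fluorine too remote to matter. The forecaster concluded that the nitrile imine would be a relatively high-energy dipole, and it expected a barrier near the upper end for tetrazoles of this kind. The forecaster reasoned that the stability of dinitrogen would be offset by the lost ring and the poorly stabilized dipole, so the step should be clearly uphill in electronic energy.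

To attach numbers to the step, energies are given in electronic energy at ωB97M-V/def2-TZVP//B3LYP-D3(BJ)/def2-SVP in the gas phase, unless something else is named, and a barrier is counted from the reactant at its lowest located minimum. For the saddle point, the calculation gives a barrier of 50.3 kcal/mol in electronic energy above the reactant at its lowest located minimum at ωB97M-V/def2-TZVP//B3LYP-D3(BJ)/def2-SVP in the gas phase. The blind forecast of 40.0 kcal/mol for the barrier in electronic energy above the reactant at its lowest located minimum at ωB97M-V/def2-TZVP//B3LYP-D3(BJ)/def2-SVP in the gas phase came out 10.3 kcal/mol too low.

The choice of functional and basis set can now be examined on fixed structures. Keeping the structures of the saddle point and of the minima on both sides as B3LYP-D3(BJ)/def2-SVP gave them, the barrier in electronic energy above the reactant at its lowest located minimum in the gas phase is 42.1 kcal/mol at B3LYP-D3(BJ)/def2-SVP, 38.6 kcal/mol at B3LYP-D3(BJ)/def2-TZVP, 49.0 kcal/mol at M06-2X/def2-TZVP, 48.4 kcal/mol at PBE0-D3(BJ)/def2-TZVP and 50.3 kcal/mol at ωB97M-V/def2-TZVP. Each of these values can also be referred to the level that supplied the geometries. Set against B3LYP-D3(BJ)/def2-SVP, B3LYP-D3(BJ)/def2-TZVP//B3LYP-D3(BJ)/def2-SVP lowers the barrier, counted from the reactant at its lowest located minimum, by 3.5 kcal/mol, both in electronic energy in the gas phase. Set against B3LYP-D3(BJ)/def2-SVP, M06-2X/def2-TZVP//B3LYP-D3(BJ)/def2-SVP raises the barrier, counted from the reactant at its lowest located minimum, by 6.9 kcal/mol, both in electronic energy in the gas phase. Set against B3LYP-D3(BJ)/def2-SVP, PBE0-D3(BJ)/def2-TZVP//B3LYP-D3(BJ)/def2-SVP raises the barrier, counted from the reactant at its lowest located minimum, by 6.3 kcal/mol, both in electronic energy in the gas phase.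

The path then ends at the nitrile imine and dinitrogen. The geometry's own level gives a 21.6 kcal/mol reaction energy in electronic energy between the minima at the two ends of the path at B3LYP-D3(BJ)/def2-SVP in the gas phase. The single-point level gives a 24.2 kcal/mol reaction energy in electronic energy between the minima at the two ends of the path at ωB97M-V/def2-TZVP//B3LYP-D3(BJ)/def2-SVP in the gas phase. The separated molecules show a 27.8 kcal/mol reaction energy in electronic energy between the separate, relaxed molecules of the two sides at ωB97M-V/def2-TZVP//B3LYP-D3(BJ)/def2-SVP in the gas phase. The blind forecast of 18.0 kcal/mol for the reaction energy in electronic energy between the separate, relaxed molecules of the two sides at ωB97M-V/def2-TZVP//B3LYP-D3(BJ)/def2-SVP in the gas phase came out 9.8 kcal/mol too low.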